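Which groups sit on the reacting atoms of `[CH:1]#[N+:4][S-:3].c1ccc([C:8]2=[CH:9]CCC2)nc1>>c1ccc([C@:8]23CCC[C@H:9]2[S:3][N:4]=[CH:1]3)nc1`? C8 carries a pyridine ring. C9, its partner in the double bond, bears one hydrogen. The alkene sits in a five-membered ring. On the other molecule, C1 bears one hydrogen and S3 carries the formal negative charge, with N4 between them holding the formal positive charge.

Which bonds change? C1-C8 and S3-C9 form. C8-C9 drops to a single bond, and C1-N4 drops from a triple to a double bond. The product holds a new five-membered ring with sulfur and nitrogen in it. The step drawn here, read from left to right, is a 1,3-dipolar cycloaddition of a nitrile sulfide to an alkene.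

How high should the climb be from these structures? The forecaster reasoned that a high-energy dipole with a small frontier gap should add readily. It thought the pyridine ring on C8 would raise the barrier above that of an unsubstituted alkene. Pyramidalization at the ring alkene should repay part of that cost.

How much energy should the step give off? The forecaster argued that two pi bonds would become two sigma bonds at the cost of a fragile dipole. Lost conjugation between the pyridine ring and the alkene should take some of that back. A new quaternary centre should do the same.

How high is the barrier in the calculation? Energies are given in electronic energy at ωB97M-V/def2-TZVP//B3LYP-D3(BJ)/def2-SVP in the gas phase, unless something else is named, and a barrier is counted from the separated molecules. The saddle point presents a barrier of 6.2 kcal/mol in electronic energy above the separated molecules at ωB97M-V/def2-TZVP//B3LYP-D3(BJ)/def2-SVP in the gas phase. On the barrier, the blind forecast of 10.0 kcal/mol for the barrier in electronic energy above the separated molecules at ωB97M-V/def2-TZVP//B3LYP-D3(BJ)/def2-SVP in the gas phase came out 3.8 kcal/mol too high.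

What changes with the kind of energy? With zero-point energy, the calculation has a barrier of 7.4 kcal/mol in electronic energy with zero-point energy above the separated molecules at ωB97M-V/def2-TZVP//B3LYP-D3(BJ)/def2-SVP in the gas phase. As enthalpy, the climb is a barrier of 6.6 kcal/mol in enthalpy above the separated molecules at ωB97M-V/def2-TZVP//B3LYP-D3(BJ)/def2-SVP in the gas phase. The free energy of activation is the free-energy gap between the saddle point and the separated molecules in their standard state. The harmonic treatment gives a barrier of 18.7 kcal/mol in free energy (harmonic, 1 atm) above the separated molecules at ωB97M-V/def2-TZVP//B3LYP-D3(BJ)/def2-SVP in the gas phase. Treating the low modes after Grimme gives a barrier of 19.3 kcal/mol in free energy (low modes after Grimme, 1 atm) above the separated molecules at ωB97M-V/def2-TZVP//B3LYP-D3(BJ)/def2-SVP in the gas phase. In the other standard state, the harmonic treatment has a barrier of 16.8 kcal/mol in free energy (harmonic, 1 M) above the separated molecules at ωB97M-V/def2-TZVP//B3LYP-D3(BJ)/def2-SVP in the gas phase. The Grimme treatment there has a barrier of 17.4 kcal/mol in free energy (low modes after Grimme, 1 M) above the separated molecules at ωB97M-V/def2-TZVP//B3LYP-D3(BJ)/def2-SVP in the gas phase.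

What do other levels make of the same structures? With the saddle point and the minima on both sides kept as optimised at B3LYP-D3(BJ)/def2-SVP, the barrier in electronic energy above the separated molecules in the gas phase comes to 2.1 kcal/mol at B3LYP-D3(BJ)/def2-SVP, 2.2 kcal/mol at B3LYP-D3(BJ)/6-31G(d), 7.7 kcal/mol at M06-2X/def2-TZVP, 6.0 kcal/mol at ωB97X-D/def2-SVP and 6.2 kcal/mol at ωB97M-V/def2-TZVP. Set against the level of the geometry, in electronic energy in the gas phase, the change from B3LYP-D3(BJ)/def2-SVP to B3LYP-D3(BJ)/6-31G(d)//B3LYP-D3(BJ)/def2-SVP moves the barrier, counted from the separated molecules, by 0.1 kcal/mol, which counts as about the same. In electronic energy in the gas phase, the change from B3LYP-D3(BJ)/def2-SVP to ωB97X-D/def2-SVP//B3LYP-D3(BJ)/def2-SVP raises the barrier, counted from the separated molecules, by 3.9 kcal/mol. In electronic energy in the gas phase, the change from B3LYP-D3(BJ)/def2-SVP to M06-2X/def2-TZVP//B3LYP-D3(BJ)/def2-SVP raises the barrier, counted from the separated molecules, by 5.5 kcal/mol.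

Where does the step lead? The path shows a -34.1 kcal/mol reaction energy in electronic energy between the minima at the two ends of the path at B3LYP-D3(BJ)/def2-SVP in the gas phase. The same path also shows a -44.1 kcal/mol reaction energy in electronic energy between the minima at the two ends of the path at ωB97M-V/def2-TZVP//B3LYP-D3(BJ)/def2-SVP in the gas phase. The separated molecules show a -52.8 kcal/mol reaction energy in electronic energy between the separate, relaxed molecules of the two sides at ωB97M-V/def2-TZVP//B3LYP-D3(BJ)/def2-SVP in the gas phase. The blind forecast of -44.0 kcal/mol for the reaction energy in electronic energy between the separate, relaxed molecules of the two sides at ωB97M-V/def2-TZVP//B3LYP-D3(BJ)/def2-SVP in the gas phase came out 8.8 kcal/mol too high.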